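In `C=[CH:1][CH:3](C)[N:7]=[C:4]=O>>C=[CH:1][C:4](=O)/[N:7]=[CH:3]/C` the bond C1-C4 has to form and the bond C3-C1 has to break. What is called its class here: steps of two public data sets, computed anew, whose bonds form, break and change in order between the same elements and in the same pattern as this one's.

Start with the molecule on the left. What is it? An isocyanate: C4 stands between N7 and an oxygen, with a double bond to each and no hydrogen of its own. N7 links that unit to C3. And what does C3 carry? It has four neighbours: N7, C1, a methyl group and one hydrogen. C1 is the inner carbon of a vinyl group, with one hydrogen and a double bond to a methylene end. The molecule is neutral and, as drawn, has no ring.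

Now take the changes one at a time. C3-C1 breaks, so the vinyl group leaves C3. C1-C4 forms, so that same vinyl group ends up on C4. What happens along the chain between C3 and C4? C3-N7 rises to a double bond, and N7-C4 drops to a single bond. Which atoms take part at the saddle point? There C1, C3, N7 and C4 form a ring of four atoms. The methyl group, the oxygen on C4 and the methylene end are spectators: you will find their bonds drawn alike on both sides.

And what is new in the product? C4 now bears the vinyl group, its oxygen as a carbonyl and a single bond to N7, while C3 bears its hydrogen, its methyl group and a double bond to N7.

Electronic energies in the gas phase, barriers from the minimum at the reactant end of the path; both levels on geometries from B3LYP-D3(BJ)/def2-SVP. This step's barrier is 78.2 kcal/mol at B3LYP/def2-SVP and 78.0 kcal/mol at B3LYP-D3(BJ)/def2-SVP: it moves by -0.2 kcal/mol. Of its class 135 steps are computed alike: for them that move has a median of -0.6 kcal/mol, and eight of ten lie between -1.4 kcal/mol and +0.3 kcal/mol: this step lies inside that span. Add the class's median to a barrier at B3LYP/def2-SVP: in eight of ten or more of these steps the sum lay within 0.9 kcal/mol of the barrier at B3LYP-D3(BJ)/def2-SVP; on a next step of the class allow for as much. This step's own sum, 77.6 kcal/mol, misses its barrier at B3LYP-D3(BJ)/def2-SVP by 0.4 kcal/mol: within the allowance; without the median added the miss is 0.2 kcal/mol; this step is itself among the 135 steps counted.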